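A: Start with the drawing: `C[C:1]1([C:2](=O)c2ncco2)[CH:6]=[CH:4][CH:8]=[CH:5]1>>C[C:1]1=[CH:5][CH:8]=[CH:4][C@H:6]1[C:2](=O)c1ncco1`. C1 is a ring carbon bonded to a methyl group, to the carbonyl carbon C2 and to the ring carbons C5 and C6. C2 also carries the carbonyl oxygen and an oxazole ring. C6 is the neighbouring ring carbon and bears one hydrogen.

B: Which bonds have to change?

A: C2-C1 breaks and C2-C6 forms. Around the ring, C1-C5 rises to a double bond and C4-C8 rises to a double bond, while C6-C4 drops to a single bond and C8-C5 drops to a single bond.

A: The step drawn here, read from left to right, is a [1,5]-sigmatropic shift of an acyl group around a cyclopentadiene ring.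

B: What would one expect from the structures alone?

A: The forecaster reasoned that the empty pi orbital of the carbonyl group could accept electron density from the diene. It reasoned that the oxygen and the oxazole ring would spread that density further. So it expected the acyl group to migrate more easily than a methyl group or a hydrogen would.

B: And the energy of the product?

A: The forecaster reasoned that the methyl group would end up on an alkene carbon. It expected a more substituted diene to be more stable. It expected the product to lie below the reactant.

B: How high is the climb?

A: One convention comes first: unless something else is named, barriers are counted from the reactant at its lowest located minimum and given in electronic energy, in the gas phase, at ωB97M-V/def2-TZVP//B3LYP-D3(BJ)/def2-SVP. The calculation gives a 22.2 kcal/mol barrier above the reactant at its lowest located minimum, in electronic energy at ωB97M-V/def2-TZVP//B3LYP-D3(BJ)/def2-SVP in the gas phase. The blind forecast of 20.0 kcal/mol for the barrier in electronic energy above the reactant at its lowest located minimum at ωB97M-V/def2-TZVP//B3LYP-D3(BJ)/def2-SVP in the gas phase proved 2.2 kcal/mol too low.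

B: Where else can the count start?

A: The path has its own minimum at the reactant end, and from there the climb comes to a 21.2 kcal/mol barrier above the minimum at the reactant end of the path, in electronic energy at ωB97M-V/def2-TZVP//B3LYP-D3(BJ)/def2-SVP in the gas phase.

B: Now keep the geometries and change the functional and basis set.

A: With the saddle point and the minima on both sides kept as optimised at B3LYP-D3(BJ)/def2-SVP, the barrier in electronic energy above the reactant at its lowest located minimum in the gas phase comes to 20.9 kcal/mol at B3LYP-D3(BJ)/def2-SVP, 21.4 kcal/mol at M06-2X/6-31G(d), 21.8 kcal/mol at ωB97X-D/def2-SVP, 22.0 kcal/mol at ωB97X-D/def2-TZVP and 22.2 kcal/mol at ωB97M-V/def2-TZVP.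

B: How far do the values move from the first one?

A: From B3LYP-D3(BJ)/def2-SVP to M06-2X/6-31G(d)//B3LYP-D3(BJ)/def2-SVP the barrier, counted from the reactant at its lowest located minimum, moves by 0.5 kcal/mol: the two values count as about the same; both barriers are in electronic energy in the gas phase. Next, from B3LYP-D3(BJ)/def2-SVP to ωB97X-D/def2-SVP//B3LYP-D3(BJ)/def2-SVP the barrier, counted from the reactant at its lowest located minimum, moves by 0.9 kcal/mol: the two values count as about the same; both barriers are in electronic energy in the gas phase.

B: What do the continuum models do?

A: The barrier, counted from the reactant at its lowest located minimum, moves by 0.1 kcal/mol on the way from the gas phase into a conductor-like polarizable continuum model of acetonitrile, at B3LYP-D3(BJ)/def2-SVP, in electronic energy: the two values count as about the same. Next, the barrier, counted from the reactant at its lowest located minimum, moves by 0.3 kcal/mol on the way from the gas phase into the SMD (solvation model based on density) continuum model of acetonitrile, at B3LYP-D3(BJ)/def2-SVP, in electronic energy: the two values count as about the same. Then, the barrier, counted from the reactant at its lowest located minimum, moves by 0.0 kcal/mol on the way from the gas phase into a conductor-like polarizable continuum model of toluene, at B3LYP-D3(BJ)/def2-SVP, in electronic energy: the two values count as about the same. Finally, the barrier, counted from the reactant at its lowest located minimum, moves by 0.1 kcal/mol on the way from the gas phase into the SMD (solvation model based on density) continuum model of toluene, at B3LYP-D3(BJ)/def2-SVP, in electronic energy: the two values count as about the same.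

B: Where does the step lead?

A: The path shows a reaction energy of -3.1 kcal/mol between the minima at the two ends of the path, in electronic energy at ωB97M-V/def2-TZVP//B3LYP-D3(BJ)/def2-SVP in the gas phase. The calculation also has a reaction energy of -3.8 kcal/mol between the minima at the two ends of the path, in electronic energy at B3LYP-D3(BJ)/def2-SVP in the gas phase. The step carries a reaction energy of -3.9 kcal/mol between the reactant and the product, each at its lowest located minimum, in electronic energy at ωB97M-V/def2-TZVP//B3LYP-D3(BJ)/def2-SVP in the gas phase. The blind forecast of -4.0 kcal/mol for the reaction energy in electronic energy between the reactant and the product, each at its lowest located minimum at ωB97M-V/def2-TZVP//B3LYP-D3(BJ)/def2-SVP in the gas phase proved 0.1 kcal/mol too low, which counts as a hit.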